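The groups on and next to the reacting atoms can be read from the drawn reaction: `C[C@@:4]12[C@H](C=O)[C@@H](C(F)(F)F)[C@@H:1]([CH:9]=[N:5]1)[N:8]=[N:6]2>>C[C:4]1=[N:5][CH:9]=[CH:1][C@H](C(F)(F)F)[C@H]1C=O.[N:8]#[N:6]`. The step drawn here, read from left to right, is a retro-Diels-Alder loss of dinitrogen from the bicyclic adduct of an azine and an alkene.

In the reactant, C4 carries a methyl group and is bonded to N5, to N6 and to a ring carbon that bears an aldehyde group. C1, the other bridgehead, carries one hydrogen and is bonded to N8, to C9 and to a ring carbon that bears a trifluoromethyl group. These two substituted ring carbons are bonded to each other. Of the three two-atom bridges between C4 and C1, one is that pair of ring carbons, one is N6 and N8 joined by a double bond, and one is N5 and C9 joined by a double bond.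

The product side holds two separate molecules. One is dinitrogen, `[N:8]#[N:6]`, built from N6 and N8. The other, `CC1=NC=C[C@H](C(F)(F)F)[C@H]1C=O`, has a single six-membered ring of five carbons and one nitrogen.

C4-N6 breaks and N8-C1 breaks, and these are the two bonds gone on the product side. No new bond joins atoms that were unbonded in the reactant. N6-N8 rises to a triple bond. C4-N5 rises to a double bond, C1-C9 rises to a double bond, and C9-N5 drops to a single bond. On the product side, C4 has as neighbours the methyl carbon, N5 and the aldehyde-bearing ring carbon, while C1 has its hydrogen, C9 and the trifluoromethyl-bearing ring carbon.

All energies are electronic energies in the gas phase; the geometries come from B3LYP-D3(BJ)/def2-SVP and stay the same at both levels; a reaction energy is the difference between the separate, relaxed molecules of the two sides. At B3LYP/def2-SVP this step's reaction energy is -39.0 kcal/mol; at B3LYP-D3(BJ)/def2-SVP it is -33.3 kcal/mol; the shift is +5.7 kcal/mol. Among the 538 steps counted for this class, shifts run from +4.8 kcal/mol to +5.9 kcal/mol in eight cases of ten, with a median of +5.4 kcal/mol; this step is among those counted and lies inside that span. On a further step of the class, the class's rule gives that step's reaction energy at B3LYP-D3(BJ)/def2-SVP as the one at B3LYP/def2-SVP plus 5.4 kcal/mol, allowing 0.6 kcal/mol, as far as that span reaches from the median; what the margin covers is the shift's spread among the counted steps, not the error of either level. For this step the rule yields -39.0 kcal/mol plus 5.4 kcal/mol, that is -33.6 kcal/mol; at B3LYP-D3(BJ)/def2-SVP the calculation gives -33.3 kcal/mol; the two values lie 0.3 kcal/mol apart, inside the margin.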